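`C=[C:1]([CH:4]=O)/[C:2](N)=[N:7]/O`

Student: What happens to the barrier of this formyl shift when the methyl group on C2 is replaced by an amino group?

Tutor: Begin with the single change. The amino member starts from `C=[C:1]([CH:4]=O)/[C:2](N)=[N:7]/O` and the methyl member from `C=[C:1]([CH:4]=O)/[C:2](C)=[N:7]/O`, and the only thing that differs is the group on C2. C2 itself gains or loses no partner atom. It sits between C1 and N7, the two atoms between which the formyl carbon C4 travels. As drawn, C1-C4 breaks and C4-N7 forms, and the four atoms C1, C2, N7 and C4 make up the ring of the transition state. The amino member ends at `C=[C:1]=[C:2](N)[N:7](O)[CH:4]=O`, the methyl member at `C=[C:1]=[C:2](C)[N:7](O)[CH:4]=O`, each with an allene unit running through C1.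

How high is the climb in each case? For the energies, the level is ωB97M-V/def2-TZVP//B3LYP-D3(BJ)/def2-SVP in the gas phase and the energies are given in electronic energy, unless something else is named; a barrier is counted from the minimum at the reactant end of the path. The calculation gives that going from the methyl member to the amino member lowers the barrier in electronic energy above the minimum at the reactant end of the path at ωB97M-V/def2-TZVP//B3LYP-D3(BJ)/def2-SVP in the gas phase by 2.5 kcal/mol, from 57.5 kcal/mol to 55.0 kcal/mol.

Now to the two transition states. A word on the measures used: the bond orders are of Wiberg's kind, in the IAO basis and the charges are IAO charges, at B3LYP-D3(BJ)/def2-SVP. The varied group stands next to N7, the atom that receives C4. How far have the forming and the breaking bond come in each member? The calculation finds that the two members are about the same in the share of its change in bond order that C4-N7 has made, the share of its change in bond order that C1-C4 has made and the charge on C4, all at the transition state. For the methyl member it also finds that C4-N7 is further along than C1-C4 at the transition state of the methyl member. As for the place of the saddle point along the path, the transition state is late in both members.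

What differs, then? Look at the two neighbours of C2. On the carbon that lets C4 go, the calculation gives that the charge on C1 at the transition state of the amino member, -0.18 e, is more negative than that at the transition state of the methyl member, -0.12 e. On the nitrogen that takes C4 up, it gives that the charge on N7 at the transition state of the methyl member, 0.08 e, is more positive than that at the transition state of the amino member, 0.00 e.

Where does each step end? According to the calculation, the reaction energy in electronic energy between the minima at the two ends of the path at ωB97M-V/def2-TZVP//B3LYP-D3(BJ)/def2-SVP in the gas phase for the amino member, 26.0 kcal/mol, is higher than that for the methyl member, 16.4 kcal/mol.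

Which charge on N7 goes with which barrier in this pair? In this pair the lower barrier in electronic energy above the minimum at the reactant end of the path at ωB97M-V/def2-TZVP//B3LYP-D3(BJ)/def2-SVP in the gas phase goes with the less positive charge on N7 at the transition state.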